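Two bonds change in `[F-:1].C[CH:2](C)[Cl:3]>>C[CH:2](C)[F:1].[Cl-:3]`: F1-C2 forms and C2-Cl3 breaks. The fluoride ion `[F-]` carries the negative charge at the start, and the chloride ion `C[CH:2](C)[Cl:3]` gives up carries it at the end, as `[Cl-]`. The carbon C2 bears two methyl groups and one hydrogen besides the chlorine, and in `CC(C)F` it bears the same three groups besides the fluorine. One atom is thus exchanged for another at a single carbon, and the charge passes from one halide to the other. A single saddle point links the two sides. How high does it lie? And is that height one number, or does it depend on how the energy of the same structures is evaluated? A height has a meaning only once its conventions are fixed. For what comes next, the level is ωB97M-V/def2-TZVP//B3LYP-D3(BJ)/ma-def2-SVP (with p functions on hydrogen) in a conductor-like polarizable continuum model of acetonitrile and the energies are given in electronic energy, unless something else is named; a barrier is counted from the separated molecules; the geometries were optimised in that medium too. With these conventions, the step has a barrier in electronic energy above the separated molecules at ωB97M-V/def2-TZVP//B3LYP-D3(BJ)/ma-def2-SVP (with p functions on hydrogen) in a conductor-like polarizable continuum model of acetonitrile that comes to 12.2 kcal/mol. What do other levels of theory give when every structure is kept as it is and only the energy is evaluated anew? Set side by side, the barrier in electronic energy above the separated molecules in a conductor-like polarizable continuum model of acetonitrile, always with the saddle point and the minima on both sides as optimised at B3LYP-D3(BJ)/ma-def2-SVP (with p functions on hydrogen), comes to 12.9 kcal/mol at B3LYP-D3(BJ)/ma-def2-SVP (with p functions on hydrogen), 9.6 kcal/mol at B3LYP-D3(BJ)/def2-TZVP, 14.6 kcal/mol at M06-2X/def2-TZVP, 14.3 kcal/mol at ωB97X-D/def2-TZVP and 12.2 kcal/mol at ωB97M-V/def2-TZVP. All five values belong to one and the same saddle point and to the same pair of separated reactants. The surroundings are the remaining variable, and here again the structures stay fixed while the medium around them is exchanged. How does the height respond when a charged reactant is taken out of the vacuum and placed in a continuum? For the first medium, going from the gas phase to a conductor-like polarizable continuum model of dichloromethane at B3LYP-D3(BJ)/ma-def2-SVP (with p functions on hydrogen), both on the geometries optimised in a conductor-like polarizable continuum model of acetonitrile, in electronic energy, raises the barrier, counted from the separated molecules, by 25.6 kcal/mol. For the medium of the geometries themselves, going from the gas phase to a conductor-like polarizable continuum model of acetonitrile at B3LYP-D3(BJ)/ma-def2-SVP (with p functions on hydrogen), both on the geometries optimised in a conductor-like polarizable continuum model of acetonitrile, in electronic energy, raises the barrier, counted from the separated molecules, by 27.9 kcal/mol. For the third medium, going from the gas phase to a conductor-like polarizable continuum model of water at B3LYP-D3(BJ)/ma-def2-SVP (with p functions on hydrogen), both on the geometries optimised in a conductor-like polarizable continuum model of acetonitrile, in electronic energy, raises the barrier, counted from the separated molecules, by 28.3 kcal/mol.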